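`c1ccc(S[C:4]([CH:1]=[CH2:9])=[CH2:6])cc1.N#C[C:2]#[CH:8]`

Notes on one saddle point, to reread later.

The reacting atoms at the saddle point make a ring of six, going round as C9, C1, C4, C6, C8, C2, in the step `c1ccc(S[C:4]([CH:1]=[CH2:9])=[CH2:6])cc1.N#C[C:2]#[CH:8]>>N#C[C:2]1=[CH:8][CH2:6][C:4](Sc2ccccc2)=[CH:1][CH2:9]1`.

As drawn, from left to right, this step is a Diels-Alder reaction with an alkyne as the dienophile.

Reading the left side: C9, C1, C4 and C6 are the four-carbon unit of `[CH2:9]=[CH:1][C:4](=[CH2:6])Sc1ccccc1`, with the sulfur and its phenyl ring on C4. C2 and C8 are the triple-bonded pair of `[CH:8]#[C:2]C#N`, with the cyano group on C2. Two bonds form, C9-C2 and C6-C8, and they close a six-membered ring. C1-C4 rises to a double bond. C9-C1 drops to a single bond, and so does C4-C6. C2-C8 goes from a triple bond to a double bond.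

The saddle point and the minima on both sides were optimised at B3LYP-D3(BJ)/def2-SVP, and every other level here is a single point on those geometries. What is open: how high is the barrier to this ring of atoms, and how far does that number differ from one level to another?

One line on conventions: the setting, unless another is named: electronic energy, B3LYP-D3(BJ)/def2-SVP, the gas phase, with a barrier measured from the separated molecules.

Shifts come first, each counted from the geometry's own level and taken one at a time. Two of the other levels share one basis set, and the opening one of these also differs from the geometry's own level in its functional. Going from B3LYP-D3(BJ)/def2-SVP to B3LYP/6-31G(d)//B3LYP-D3(BJ)/def2-SVP, in electronic energy in the gas phase, raises the barrier, counted from the separated molecules, by 5.5 kcal/mol. The next level keeps the geometry's own functional and swaps the basis set. Here, going from B3LYP-D3(BJ)/def2-SVP to B3LYP-D3(BJ)/6-31G(d)//B3LYP-D3(BJ)/def2-SVP, in electronic energy in the gas phase, lowers the barrier, counted from the separated molecules, by 1.7 kcal/mol. The remaining three levels share another basis set and differ from each other in functional. For the opening one, going from B3LYP-D3(BJ)/def2-SVP to M06-2X/def2-TZVP//B3LYP-D3(BJ)/def2-SVP, in electronic energy in the gas phase, raises the barrier, counted from the separated molecules, by 6.9 kcal/mol. For the second, going from B3LYP-D3(BJ)/def2-SVP to PBE0-D3(BJ)/def2-TZVP//B3LYP-D3(BJ)/def2-SVP, in electronic energy in the gas phase, moves the barrier, counted from the separated molecules, by 0.3 kcal/mol: the two values count as about the same. For the third, going from B3LYP-D3(BJ)/def2-SVP to ωB97M-V/def2-TZVP//B3LYP-D3(BJ)/def2-SVP, in electronic energy in the gas phase, raises the barrier, counted from the separated molecules, by 7.7 kcal/mol.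

Now the barriers themselves, in that same order of levels, with the geometry's own in front. On the geometries optimised at B3LYP-D3(BJ)/def2-SVP, the saddle point's and those of the minima on both sides, the barrier in electronic energy above the separated molecules in the gas phase comes to 10.3 kcal/mol at B3LYP-D3(BJ)/def2-SVP, 15.8 kcal/mol at B3LYP/6-31G(d), 8.6 kcal/mol at B3LYP-D3(BJ)/6-31G(d), 17.2 kcal/mol at M06-2X/def2-TZVP, 10.0 kcal/mol at PBE0-D3(BJ)/def2-TZVP and 18.0 kcal/mol at ωB97M-V/def2-TZVP.

One question is left: how much energy separates the product `N#CC1=CCC(Sc2ccccc2)=CC1` from the two reactants at each level? The step, product against reactants, carries a reaction energy that comes to -70.2 kcal/mol in electronic energy between the separate, relaxed molecules of the two sides at B3LYP-D3(BJ)/def2-SVP in the gas phase. Next to it stands a reaction energy that comes to -65.7 kcal/mol in electronic energy between the separate, relaxed molecules of the two sides at B3LYP/6-31G(d)//B3LYP-D3(BJ)/def2-SVP in the gas phase. The geometry's own functional on that basis set gives a reaction energy that comes to -71.2 kcal/mol in electronic energy between the separate, relaxed molecules of the two sides at B3LYP-D3(BJ)/6-31G(d)//B3LYP-D3(BJ)/def2-SVP in the gas phase. Among the three levels that share the other basis set, the calculation has a reaction energy that comes to -67.2 kcal/mol in electronic energy between the separate, relaxed molecules of the two sides at M06-2X/def2-TZVP//B3LYP-D3(BJ)/def2-SVP in the gas phase. Beside it comes a reaction energy that comes to -75.9 kcal/mol in electronic energy between the separate, relaxed molecules of the two sides at PBE0-D3(BJ)/def2-TZVP//B3LYP-D3(BJ)/def2-SVP in the gas phase. The third of the three gives a reaction energy that comes to -70.0 kcal/mol in electronic energy between the separate, relaxed molecules of the two sides at ωB97M-V/def2-TZVP//B3LYP-D3(BJ)/def2-SVP in the gas phase.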